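In `COC(=O)[C:2]#[N+:9][S-:3].C[C:1](C)=[CH:6]CC#N>>COC(=O)[C:2]1=[N:9][S:3][C@@H:6](CC#N)[C:1]1(C)C`, C2-C1 and S3-C6 form between two molecules, C1-C6 drops to a single bond, and C2-N9 goes from a drawn triple bond to a drawn double bond; no bond is drawn as breaking outright. One molecule is a methyl ester whose carbonyl carbon stands on C2. Next to C2 lies N9, which carries a formal positive charge, and S3, the terminal atom bonded to N9, carries a formal negative charge. The other molecule is an alkene. C1 bears two methyl groups, and C6 bears one hydrogen and a cyanomethyl group, whose methylene carbon is the atom attached to C6 and whose cyano group stands at the end of the chain. The product holds a new five-membered ring with one sulfur and one nitrogen in it. Its formal charges are gone: S3 is neutral and bears N9 and C6, and N9 is neutral as well. C1 now bears four carbon atoms, and C6 has become a stereocentre, drawn as a single configuration.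
This reaction's class has a card (the numbers of one class's reactions, counted together), which rests on 41 reactions of our own computing; each is, as drawn, a 1,3-dipolar cycloaddition of a nitrile sulfide to an alkene; they all pair a nitrile sulfide with a trisubstituted alkene; in all they have 13 to 18 non-hydrogen atoms. All energies here are electronic, at ωB97M-V/def2-TZVP//B3LYP-D3(BJ)/def2-SVP in the gas phase, and a barrier is measured from the separated molecules. The card's barriers have a median of 9.8 kcal/mol; eight of ten lie between 6.9 kcal/mol and 12.0 kcal/mol. Estimating each member by the median of all the others gives a mean absolute error of 1.8 kcal/mol, and 49% of the members come out within two kcal/mol. The other members' median gives this reaction 9.6 kcal/mol. Calculated, this reaction's barrier is 10.0 kcal/mol. The range of eight in ten of the card's barriers has this one inside it. Estimate and calculation lie 0.4 kcal/mol apart, the estimate too low; on the mean the card errs by 1.8 kcal/mol, so this miss is the smaller. At the saddle point, C2-C1 spans 2.19 Å to 2.26 Å over the card's middle eight tenths, is estimated at 2.21 Å and calculated at 2.27 Å; S3-C6 spans 2.79 Å to 3.00 Å over the card's middle eight tenths, is estimated at 2.87 Å and calculated at 2.72 Å.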